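What is the barrier of the step `N#C[C:5](=[CH2:7])[CH2:1][N:8]=[N+:6]=[N-:3]>>N#C[C:5]([CH2:7][N:3]=[N+:6]=[N-:8])=[CH2:1]` at each of two levels of theory, and where does this step stand among the steps of its class? C5 bears the cyano group and has two carbon neighbours: the methylene end C7, joined to it by a double bond, and the methylene carbon C1, joined to it by a single bond. C1 bears the azide chain, bonded through N8, with the formal positive charge on the central N6 and the formal negative charge on the terminal N3. The step drawn here, read from left to right, is a [3,3]-sigmatropic shift of an allylic azide (Winstein rearrangement). The molecules on the two sides of this step are the same, though atoms have changed places: the step is degenerate. N8-C1 breaks and N3-C7 forms. C5-C7 drops to a single bond, and C1-C5 rises to a double bond. In the product, C7 bears the azide chain through N3, N8 is the terminal atom with the formal negative charge, and C1 is the methylene end of the alkene. Electronic energies in the gas phase, barriers from the reactant at its lowest located minimum; both levels on geometries from B3LYP-D3(BJ)/def2-SVP. The barrier of this step: 27.0 kcal/mol at B3LYP-D3(BJ)/def2-SVP; 24.9 kcal/mol at B3LYP-D3(BJ)/def2-TZVP; the move, -2.1 kcal/mol. The median move among 141 steps of its class computed alike is -2.2 kcal/mol; the middle eight tenths reach from -2.7 kcal/mol to -1.6 kcal/mol: this step lies inside that span. Take what B3LYP-D3(BJ)/def2-SVP gives for the barrier of a next step computed alike, add the class's median, and the result estimates the B3LYP-D3(BJ)/def2-TZVP barrier within an allowance of 0.6 kcal/mol: in the class itself that held for eight of ten or more of the steps. Left as they are, this step's two barriers are 2.1 kcal/mol apart; after the median is added the sum, 24.8 kcal/mol, stands 0.1 kcal/mol away, within the allowance. This step belongs to the 141 steps counted.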